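How high is the barrier for `O=[c:7]1[o:2][n:3][c:8](-[c:5]2ccc(C3CCCC3)s2)[o:6]1>>O=[C:7]=[O:2].c1c[c:5]([N:3]=[C:8]=[O:6])sc1C1CCCC1`, and what does its transition state look like?

Looking at those structures, the forecaster thought of N3-O2 as the weakest bond in the ring. As drawn, from left to right, this step is a loss of carbon dioxide from a dioxazolone to an isocyanate (the Lossen type). Let us read the drawing slowly before any number comes in. The ring has five atoms: C7, O2, N3, C8 and O6. C7 carries the carbonyl oxygen outside the ring, and C8 carries the sulfur ring through C5. The cyclopentyl group stands on the other carbon next to sulfur. Going to the products, C5-N3 forms, and C5-C8, N3-O2 and C7-O6 break. C7 and O2 leave as carbon dioxide, and C5, N3, C8 and O6 end up in the isocyanate on the sulfur ring. That gives us four bonds to watch.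

The forecaster reasoned that the cleavage of N3-O2 would be expensive and that the new bond C5-N3 would not yet compensate for it. It argued that a ring of this kind should need heating to fragment. The forecaster concluded that the barrier should reflect that uncompensated cost. At the transition state the forecaster pictured N3-O2 stretched past its normal length and short of severed. The forecaster judged that C5-C8 should have begun to lengthen and no more, since C5 would still be mostly bound to C8. With one bond far along and the others only started, the forecaster expected a transition state in the middle of the path.

Now to the calculation, and to geometry before energy. The transition state carries a single imaginary frequency of 431i cm-1, and the path runs in one stage. In the optimised structures the path starts from C5-C8 measuring 1.44 Å at the reactant end of the path and reaches C5-C8 measuring 1.50 Å at the transition state. The forecast of 1.60 Å for C5-C8 was 0.10 Å too long, which counts as a hit. For the nitrogen-oxygen bond the computed path runs from N3-O2 measuring 1.41 Å at the reactant end of the path to N3-O2 measuring 1.96 Å at the transition state. The forecast of 1.85 Å for N3-O2 was 0.11 Å too short, which counts as a hit. The carbon-oxygen bond that frees carbon dioxide runs from C7-O6 measuring 1.38 Å at the reactant end of the path to C7-O6 measuring 2.01 Å at the transition state. The new bond to nitrogen shows C5-N3 measuring 2.10 Å, on the way to C5-N3 measuring 1.37 Å at the product end of the path.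

Now for the height of the climb to this geometry. The level is ωB97X-D/def2-TZVP//B3LYP-D3(BJ)/def2-SVP in the gas phase, the energies are given in free energy (low modes after Grimme, 1 atm) and a barrier is counted from the minimum at the reactant end of the path, unless something else is named. This step has a 40.7 kcal/mol barrier above the minimum at the reactant end of the path, in free energy (low modes after Grimme, 1 atm) at ωB97X-D/def2-TZVP//B3LYP-D3(BJ)/def2-SVP in the gas phase. The blind forecast of 31.0 kcal/mol for the barrier in free energy (low modes after Grimme, 1 atm) above the minimum at the reactant end of the path at ωB97X-D/def2-TZVP//B3LYP-D3(BJ)/def2-SVP in the gas phase was 9.7 kcal/mol too low. Over the whole step, the path has a reaction energy that comes to -46.4 kcal/mol between the minima at the two ends of the path, in free energy (low modes after Grimme, 1 atm) at ωB97X-D/def2-TZVP//B3LYP-D3(BJ)/def2-SVP in the gas phase.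

How far has each bond come at the top of that climb? Bond orders are the measure here: the bond orders are of Wiberg's kind, in the IAO basis and the charges are IAO charges, at B3LYP-D3(BJ)/def2-SVP. In the products C8-O6 and O2-C7 are drawn as double bonds. The saddle point has a C8-O6 bond order of 1.45 at the transition state and an O2-C7 bond order of 1.64. The ring oxygen bonded to nitrogen appears as O2 with a charge of -0.21 e at the reactant end of the path and O2 with a charge of -0.32 e at the transition state. The ring's other oxygen appears as O6 with a charge of -0.30 e at the reactant end of the path and O6 with a charge of -0.45 e at the transition state. In the motion across the saddle point, of the stretching of the four forming and breaking bonds in the imaginary mode, N3-O2 makes up 42%, and of the stretching of the four forming and breaking bonds in the imaginary mode, C7-O6 makes up 38%. C5-N3 has covered 18% of the way to its product bond order at the transition state, and C5-C8 has covered 18% of the way to its product bond order. N3-O2 has covered 66% of the way to its product bond order, and C7-O6 has covered 73% of the way to its product bond order. The forecaster's guess that only N3-O2 would be far along does not hold: by this measure C7-O6 has come even further. The four forming and breaking bonds have made 44% of their change in bond order on average. Where on the path does that place the saddle point? The blind forecast that the transition state would be central holds: the transition state is central.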